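Which bonds are made and which are lost when the two reactants of `[CH:2]#[N+:5][CH2-:1].CO/[CH:4]=[CH:6]/[N+](=O)[O-]>>CO[C@@H:4]1[CH:2]=[N:5][CH2:1][C@H:6]1[N+](=O)[O-]` combine, and what stands at each reacting atom? The bonds to be made are C2-C4 and C1-C6, and C4-C6 drops to a single bond. As drawn, from left to right, this step is a 1,3-dipolar cycloaddition of a nitrile ylide to an alkene. The nitrile ylide `[CH:2]#[N+:5][CH2-:1]` is a chain of three heavy atoms: C2 carries one hydrogen and a triple bond to N5, N5 carries the formal positive charge, and C1 is a methylene end with the formal negative charge. In the alkene `CO/[CH:4]=[CH:6]/[N+](=O)[O-]`, C4 carries one hydrogen and a methoxy group, C6 carries one hydrogen and a nitro group, and these two groups stand trans across the double bond. The product `CO[C@@H:4]1[CH:2]=[N:5][CH2:1][C@H:6]1[N+](=O)[O-]` is a five-membered ring with one nitrogen, a cyclic imine. In this ring, N5 has a double bond to C2 and a single bond to C1, and both atoms are free of formal charge. C1 is now a methylene group between N5 and C6. C4 and C6 are stereocentres as drawn. Both levels are run on one set of geometries, from B3LYP-D3(BJ)/def2-SVP; reaction energies are differences between the separate, relaxed molecules of the two sides; the comparison is of electronic energies in the gas phase. This step's reaction energy is -67.5 kcal/mol at M06-2X/def2-TZVP and -71.5 kcal/mol at ωB97M-V/def2-TZVP: a shift of -4.0 kcal/mol. Over 262 counted steps of this class, the shift has a median of -3.8 kcal/mol, eight of ten from -4.3 kcal/mol to -3.4 kcal/mol; this step, one of those counted, lies inside that span. With a further step of this class in hand, its reaction energy at M06-2X/def2-TZVP less 3.8 kcal/mol stands for the one at ωB97M-V/def2-TZVP, give or take 0.5 kcal/mol (how far that span reaches from its median); the margin is on the shift between the two levels alone, not on how accurate either level is. For this step the rule yields -67.5 kcal/mol less 3.8 kcal/mol, that is -71.3 kcal/mol, against -71.5 kcal/mol at ωB97M-V/def2-TZVP; the difference, 0.2 kcal/mol, is inside the margin.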